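`[H]/N=[C:8](/C)[CH:9](C)[C-:6]=[NH2+:4]`

How far does the barrier of this step differ between two kinds of calculation, and what do I allow for on a next step like it?

Start with the drawing, where a methyl group stands on C8 and another on C9: `[H]/N=[C:8](/C)[CH:9](C)[C-:6]=[NH2+:4]>>[H]/N=[C:8](C)\[C:6]([NH2:4])=[CH:9]/C`. In this step a carbon-carbon bond forms, a carbon-carbon bond breaks, a carbon-carbon single bond becomes a double bond and a carbon-nitrogen double bond becomes a single bond; the steps of its class, steps that start from one molecule, taken from a public data set and computed anew, all share this pattern of bonds between the same elements. For the class it counts which bonds change and which of them share an atom, nothing else in the molecule; no member has more than 10 non-hydrogen atoms.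

The reactant is a neutral open chain with C9 in the middle, bonded to C8 and C6, and C9 also bears one hydrogen. Besides its methyl group and C9, C8 carries a double bond to a nitrogen with one hydrogen, which makes it an imine carbon. C6 has two neighbours, C9 and N4, and a formal minus charge. N4 bears two hydrogens and a formal plus charge.

In this step C6-C8 forms and C8-C9 breaks, and the imine carbon C8 exchanges C9 for C6 as its neighbour. C6-N4 drops to a single bond and C6-C9 rises to a double bond. At the saddle point C6, C8 and C9 form a ring of three atoms, and N4 lies outside it. The product carries no formal charges: N4 is an amino nitrogen, and C9, with its hydrogen and methyl group, is the end of a carbon-carbon double bond.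

Barriers from the minimum at the reactant end of the path, in electronic energy, in the gas phase, on geometries optimised at B3LYP-D3(BJ)/def2-SVP. At M06-2X/def2-TZVP this step's barrier is 31.1 kcal/mol, at ωB97M-V/def2-TZVP 33.3 kcal/mol: a move by +2.2 kcal/mol. For that change the class's median is +2.1 kcal/mol over 137 steps computed alike; eight of ten lie between +1.2 kcal/mol and +2.8 kcal/mol; this step lies inside that span. For a next step computed alike expect the barrier at ωB97M-V/def2-TZVP within 0.9 kcal/mol of its barrier at M06-2X/def2-TZVP plus the class's median: it held in eight of ten or more of these steps. If nothing is added, this step's barrier at M06-2X/def2-TZVP is 2.2 kcal/mol off the one at ωB97M-V/def2-TZVP; once the median is added the distance is 0.1 kcal/mol (the sum: 33.2 kcal/mol): within the allowance. This step is one of the 137 steps counted.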